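`C=[C:2](C/[CH:5]=[CH:7]/O)[O:6]N`

Oxygen sits on two of the reacting carbons: C2 carries O6, which bears an amino group, and C7 carries a hydroxyl group, as drawn in `C=[C:2](C/[CH:5]=[CH:7]/O)[O:6]N>>C=[C:2]1C[CH:5]1[CH:7](O)[O:6]N`. The class of this step gathers steps that start from one molecule, drawn from a public data set and recomputed alike, in each of which, as here, a carbon-carbon bond forms, a carbon-oxygen bond forms, a carbon-oxygen bond breaks and a carbon-carbon double bond becomes a single bond. The class takes in which changing bonds share an atom and leaves out all else in a structure; in size the members go up to 10 non-hydrogen atoms.

The reactant is an open chain of five carbons with a double bond at each end. At one end a methylene carbon is doubly bonded to C2, which also holds the aminooxy group through O6. A single methylene carbon links C2 to C5. At the other end C5 is doubly bonded to C7, and each of these two carbons carries one hydrogen. That end of the chain is an enol. In this step C2-C5 forms, C7-O6 forms, C2-O6 breaks and C7-C5 drops to a single bond. At the saddle point the reacting atoms C2, C5, C7 and O6 form a ring of four atoms. The product is a methylenecyclopropane. Its new ring holds three carbons: C2, C5 and the former linking carbon. C2 now bears no oxygen, C5 bears C7 outside the ring, and C7 bears the hydroxyl group, O6 with its amino group, and one hydrogen.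

Barriers from the minimum at the reactant end of the path, in electronic energy, in the gas phase, on geometries optimised at B3LYP-D3(BJ)/def2-SVP. This step's barrier reads 78.1 kcal/mol at M06-2X/def2-TZVP and 76.5 kcal/mol at ωB97M-V/def2-TZVP, a move by -1.6 kcal/mol. Over 125 steps of the class, computed alike, that change has a median of -2.7 kcal/mol; its middle eight tenths run from -3.8 kcal/mol to -1.8 kcal/mol: this step lies over the upper end of that span. The barrier at ωB97M-V/def2-TZVP of a next step computed alike is estimated by its barrier at M06-2X/def2-TZVP with the class's median added, give or take 1.1 kcal/mol: eight of ten or more of the counted steps lay inside. Taken as it is, this step's barrier at M06-2X/def2-TZVP misses the one at ωB97M-V/def2-TZVP by 1.6 kcal/mol; once the median is added the distance is 1.1 kcal/mol (the sum: 75.4 kcal/mol): within the allowance; that allowance is the span's longer side from the median: a step can lie beyond the end nearer the median and within the allowance. This step is one of the 125 steps counted.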